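Let's put the step on the board: `[CH2:5]=[NH+:6][CH2-:8].CCC[C:3](C)=[CH2:9]>>CCC[C@:3]1(C)[CH2:8][NH:6][CH2:5][CH2:9]1`. We start with what the drawing gives us. C3 carries a methyl group and a propyl chain, and C9 beside it is a bare methylene end. On the dipole, C5 and C8 carry only hydrogens, and N6 between them carries one hydrogen. In the drawn product C5 is bonded to C9 and C8 is bonded to C3, so a five-membered ring closes through N6, and C3 ends up with four carbon neighbours. Two bonds form, C5-C9 and C8-C3, and C5-N6 and C9-C3 each drop to a single bond. As drawn, from left to right, this step is a 1,3-dipolar cycloaddition of an azomethine ylide to an alkene.

The forecaster reasoned that the bare ylide would be a very reactive dipole with a small gap to the alkene pi system. The forecaster expected a low intrinsic barrier for this pairing. The forecaster reasoned that the bond to C3 would build a quaternary carbon and raise the barrier above that intrinsic value. For the overall energy, the forecaster reasoned that two pi bonds would become two single bonds. It expected the quaternary centre and the five-membered ring to take some energy back. The step should still be strongly exothermic.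

To put numbers on the climb we settle the convention: unless something else is named, barriers are counted from the separated molecules and given in electronic energy, in the gas phase, at ωB97M-V/def2-TZVP//B3LYP-D3(BJ)/def2-SVP. The calculation gives a barrier of 3.1 kcal/mol in electronic energy above the separated molecules at ωB97M-V/def2-TZVP//B3LYP-D3(BJ)/def2-SVP in the gas phase. The blind forecast of 11.0 kcal/mol for the barrier in electronic energy above the separated molecules at ωB97M-V/def2-TZVP//B3LYP-D3(BJ)/def2-SVP in the gas phase lies 7.9 kcal/mol over the calculated value.

Now we walk through the kinds of energy, starting from that bare electronic value. Zero-point energy gives us a barrier of 4.8 kcal/mol in electronic energy with zero-point energy above the separated molecules at ωB97M-V/def2-TZVP//B3LYP-D3(BJ)/def2-SVP in the gas phase. For enthalpy we write down a barrier of 4.0 kcal/mol in enthalpy above the separated molecules at ωB97M-V/def2-TZVP//B3LYP-D3(BJ)/def2-SVP in the gas phase. The activation quantity that enters a rate expression is the difference between the saddle point and the starting state at a stated temperature and standard state. With harmonic modes we reach a barrier of 16.8 kcal/mol in free energy (harmonic, 1 atm) above the separated molecules at ωB97M-V/def2-TZVP//B3LYP-D3(BJ)/def2-SVP in the gas phase. Treating the low modes after Grimme leaves us with a barrier of 17.0 kcal/mol in free energy (low modes after Grimme, 1 atm) above the separated molecules at ωB97M-V/def2-TZVP//B3LYP-D3(BJ)/def2-SVP in the gas phase. Then comes the standard state, with a barrier of 14.9 kcal/mol in free energy (harmonic, 1 M) above the separated molecules at ωB97M-V/def2-TZVP//B3LYP-D3(BJ)/def2-SVP in the gas phase on the harmonic side. The low-mode counterpart is a barrier of 15.1 kcal/mol in free energy (low modes after Grimme, 1 M) above the separated molecules at ωB97M-V/def2-TZVP//B3LYP-D3(BJ)/def2-SVP in the gas phase.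

Now the starting point. Two partners can meet in a complex on the way to the saddle point, and that minimum serves as a zero of its own. Counted from that complex, we find a barrier of 6.4 kcal/mol in electronic energy above the complex of the two partners at ωB97M-V/def2-TZVP//B3LYP-D3(BJ)/def2-SVP in the gas phase. The low-mode free energy from the same zero is a barrier of 9.6 kcal/mol in free energy (low modes after Grimme, 1 M) above the complex of the two partners at ωB97M-V/def2-TZVP//B3LYP-D3(BJ)/def2-SVP in the gas phase.

Where does the step lead? The path has a -67.2 kcal/mol reaction energy in electronic energy between the minima at the two ends of the path at ωB97M-V/def2-TZVP//B3LYP-D3(BJ)/def2-SVP in the gas phase. It also has a -59.4 kcal/mol reaction energy in electronic energy between the minima at the two ends of the path at B3LYP-D3(BJ)/def2-SVP in the gas phase. The separated molecules show a -70.5 kcal/mol reaction energy in electronic energy between the separate, relaxed molecules of the two sides at ωB97M-V/def2-TZVP//B3LYP-D3(BJ)/def2-SVP in the gas phase. The blind forecast of -59.0 kcal/mol for the reaction energy in electronic energy between the separate, relaxed molecules of the two sides at ωB97M-V/def2-TZVP//B3LYP-D3(BJ)/def2-SVP in the gas phase lies 11.5 kcal/mol over the calculated value.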